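`[O:2]=[C:6]([CH:4]=[C:7]=[NH:3])[NH2:9]`

Two groups sit on C6 as drawn, the carbonyl oxygen O2 and the amino group at N9, and C6 is also bonded to C4, which bears one hydrogen. C4 is double-bonded to C7, and C7 is double-bonded to N3, which bears one hydrogen, so the reactant is a ketenimine carrying a primary amide group at C4. The step is written `[O:2]=[C:6]([CH:4]=[C:7]=[NH:3])[NH2:9]>>[H]/[N:3]=[C:7](/[CH:4]=[C:6]=[O:2])[NH2:9]`. A class means here the same pattern of bonds that form, break or change their order, between the same elements; its members are steps of two public data sets, computed anew. Reactant and product are isomers, the step involves one molecule with no partner, and neither structure carries a formal charge or a ring as drawn. All six heavy atoms are labelled: O2, C6, C4, C7, N3 and N9. In the reactant N9 is bonded to C6, and C7 has C4 and N3 as its neighbours. The amino group is the one group that changes its carbon: N9-C7 forms and C6-N9 breaks, so one bond forms and one bond breaks. N9 keeps both of its hydrogens, and the hydrogens on C4 and N3 stay on those atoms. Between the carbons of the chain, C4-C7 drops to a single bond and C6-C4 rises to a double bond. N3-C7 and C6-O2 are drawn as double bonds on both sides of the arrow. At the saddle point N9, C6, C4 and C7 form a ring of four atoms, with O2 and N3 outside it. The product is a ketene: C6 now bears O2 and C4 with double bonds, and C7 bears both nitrogens, an amidine unit attached at C4. Geometries from B3LYP-D3(BJ)/def2-SVP; on them electronic energies in the gas phase, barriers from the minimum at the reactant end of the path. At M06-2X/def2-TZVP this step's barrier is 30.7 kcal/mol, at ωB97M-V/def2-TZVP 29.5 kcal/mol: a move by -1.2 kcal/mol. For that change the class's median is -1.5 kcal/mol over 181 steps computed alike; eight of ten lie between -2.2 kcal/mol and -0.9 kcal/mol; this step lies inside that span. For a next step of this class computed alike: add the class's median to the barrier at M06-2X/def2-TZVP and allow for 0.7 kcal/mol: in eight of ten or more of these steps the sum lay that near the barrier at ωB97M-V/def2-TZVP. For this step the sum is 29.2 kcal/mol and the barrier at ωB97M-V/def2-TZVP 29.5 kcal/mol: 0.3 kcal/mol apart, within the allowance; without the median added the miss is 1.2 kcal/mol; this step is one of the 181 steps counted.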